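Notes to self on this step, starting from the drawing: `C[C:5](=[CH2:1])[C:2](F)=[CH2:7].FC(F)C[CH:3]=[O:4]>>C[C:5]1=[C:2](F)[CH2:7][O:4][C@@H:3](CC(F)F)[CH2:1]1`. C2 carries the fluorine and C5 carries the methyl group. C1 and C7 are plain methylene ends, so C7 sits next to the fluorine-bearing carbon and C1 sits next to the methyl-bearing carbon. On the other partner, C3 is the aldehyde carbon, bearing one hydrogen and a chain of one methylene and a difluoromethyl group, and O4 is the carbonyl oxygen.

The step drawn here, read from left to right, is a hetero-Diels-Alder reaction of a diene with a heterodienophile.

Two bonds form, C1-C3 and C7-O4. C5-C2 rises to a double bond, while C1-C5, C2-C7 and C3-O4 each drop to a single bond. The product `CC1=C(F)CO[C@@H](CC(F)F)C1` has a six-membered ring with one oxygen in it. The transition state on this path is exo, and its reacting atoms form a ring of six.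

The forecaster reasoned that an ordinary aldehyde without a Lewis acid was a poor partner for the diene. It thought the difluoromethyl group would lower the carbonyl's orbital energies only slightly. From the structures one would therefore expect a barrier above that of an all-carbon cycloaddition with an activated partner. The forecaster expected the reaction to release energy. That release should be smaller than in an all-carbon cycloaddition because the carbonyl pi bond was strong.

How high is the climb, and from where is it counted? For the conventions, energies are given in electronic energy at ωB97M-V/def2-TZVP//B3LYP-D3(BJ)/def2-SVP in the gas phase and a barrier is counted from the separated molecules, unless something else is named. The calculation finds a barrier that comes to 26.2 kcal/mol in electronic energy above the separated molecules at ωB97M-V/def2-TZVP//B3LYP-D3(BJ)/def2-SVP in the gas phase. On the barrier, the blind forecast of 28.0 kcal/mol for the barrier in electronic energy above the separated molecules at ωB97M-V/def2-TZVP//B3LYP-D3(BJ)/def2-SVP in the gas phase turned out 1.8 kcal/mol too high, which counts as a hit.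

Move the starting point and the calculation arrives at a barrier that comes to 27.9 kcal/mol in electronic energy above the complex of the two partners at ωB97M-V/def2-TZVP//B3LYP-D3(BJ)/def2-SVP in the gas phase. Counted from the complex of the two partners the barrier in electronic energy at B3LYP-D3(BJ)/def2-SVP in the gas phase is 4.2 kcal/mol higher than counted from the separated molecules. The depth of the complex is no sharp number here: in a double-zeta basis close partners borrow each other's basis functions, and that lowers both the complex and the transition state by a few kcal/mol against the separated molecules.

Next, the same structures under other functionals and basis sets. Keeping the structures of the saddle point and of the minima on both sides as B3LYP-D3(BJ)/def2-SVP gave them, the barrier in electronic energy above the separated molecules in the gas phase is 18.7 kcal/mol at B3LYP-D3(BJ)/def2-SVP, 21.6 kcal/mol at M06-2X/6-31G(d), 17.0 kcal/mol at PBE0-D3(BJ)/def2-SVP, 27.1 kcal/mol at ωB97X-D/def2-TZVP and 26.2 kcal/mol at ωB97M-V/def2-TZVP. Now the shifts, one at a time. With B3LYP-D3(BJ)/def2-SVP as the reference, M06-2X/6-31G(d)//B3LYP-D3(BJ)/def2-SVP gives a barrier, counted from the separated molecules, that is 2.9 kcal/mol higher, in electronic energy in the gas phase. A second comparison: with B3LYP-D3(BJ)/def2-SVP as the reference, PBE0-D3(BJ)/def2-SVP//B3LYP-D3(BJ)/def2-SVP gives a barrier, counted from the separated molecules, that is 1.7 kcal/mol lower, in electronic energy in the gas phase. And a third: with B3LYP-D3(BJ)/def2-SVP as the reference, ωB97X-D/def2-TZVP//B3LYP-D3(BJ)/def2-SVP gives a barrier, counted from the separated molecules, that is 8.4 kcal/mol higher, in electronic energy in the gas phase.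

Last comes the medium. Going from the gas phase to a conductor-like polarizable continuum model of acetonitrile at B3LYP-D3(BJ)/def2-SVP, in electronic energy, raises the barrier, counted from the separated molecules, by 2.3 kcal/mol, and going from the gas phase to the SMD (solvation model based on density) continuum model of acetonitrile at B3LYP-D3(BJ)/def2-SVP, in electronic energy, raises the barrier, counted from the separated molecules, by 1.9 kcal/mol. Turning to the second medium, going from the gas phase to a conductor-like polarizable continuum model of toluene at B3LYP-D3(BJ)/def2-SVP, in electronic energy, raises the barrier, counted from the separated molecules, by 1.2 kcal/mol, while going from the gas phase to the SMD (solvation model based on density) continuum model of toluene at B3LYP-D3(BJ)/def2-SVP, in electronic energy, moves the barrier, counted from the separated molecules, by 0.9 kcal/mol: the two values count as about the same.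

Where does the step lead? The step ends in a reaction energy of -26.4 kcal/mol in electronic energy between the minima at the two ends of the path at ωB97M-V/def2-TZVP//B3LYP-D3(BJ)/def2-SVP in the gas phase. The path also carries a reaction energy of -24.9 kcal/mol in electronic energy between the minima at the two ends of the path at B3LYP-D3(BJ)/def2-SVP in the gas phase. The two sides show a reaction energy of -29.5 kcal/mol in electronic energy between the separate, relaxed molecules of the two sides at ωB97M-V/def2-TZVP//B3LYP-D3(BJ)/def2-SVP in the gas phase. The blind forecast of -22.0 kcal/mol for the reaction energy in electronic energy between the separate, relaxed molecules of the two sides at ωB97M-V/def2-TZVP//B3LYP-D3(BJ)/def2-SVP in the gas phase turned out 7.5 kcal/mol too high.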